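Student: What happens to the ring in this molecule, and what margin do I keep on the barrier of a step like it?

Tutor: Start with the drawing, and with what sits on the reacting atoms: `CC[O:6][C:9]1(COC(=O)OC)[N:2]=[N:4]1>>CC[O:6][C:9]COC(=O)OC.[N:2]#[N:4]`. The carbon C9 belongs to a three-membered ring, closed by N2 and N4, and these two nitrogens are joined to each other by a double bond. Neither nitrogen carries a substituent. C9 carries two groups outside the ring. One is an ethoxy group, attached through O6. The other is a methylene carbon whose oxygen leads on to a carbonate group capped by a methyl. The step drawn here, read from left to right, is a loss of dinitrogen from a diazirine to a carbene. Two bonds break in it, C9-N2 and C9-N4, and the ring is gone with them. The bond N2-N4 rises to a triple bond, and N2 and N4 make up the new molecule `N#N`. In `CC[O:6][C:9]COC(=O)OC`, C9 is a carbene carbon, bonded to O6 and to the methylene carbon and to nothing else.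

In this class one molecule passes through the saddle point; its barriers here are measured from the reactant at its lowest located minimum, at B3LYP-D3(BJ)/def2-SVP, gas phase, on that level's own geometries and harmonic frequencies. A barrier with zero-point energy is the electronic barrier plus the change in the energy that vibrations retain at absolute zero. -2.1 kcal/mol: that is the correction of this step, whose barrier is 24.8 kcal/mol in electronic energy and 22.7 kcal/mol with zero-point energy. The corrections of 106 counted steps of the class have a median of -2.2 kcal/mol; four fifths lie from -2.4 kcal/mol to -1.7 kcal/mol; the step told here lies inside that range. With only the electronic barrier of a further step in hand: take off 2.2 kcal/mol, keep 0.5 kcal/mol as margin; at least four of five counted steps lay inside. On this step the rule predicts 22.6 kcal/mol, the calculation finds 22.7 kcal/mol, 0.1 kcal/mol away, inside the margin.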